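Notes to self on one rearrangement. The forecaster could see the two drawn structures, the list of changing bonds, the method and the medium. It could see no energy, no distance and no bond order of the calculation.

The step is `C=[C:9]=[C:5](C)[N:4](N)[CH:6](C)N>>C=[C:9](/[C:5](C)=[N:4]/N)[CH:6](C)N`. In the reactant `C=[C:9]=[C:5](C)[N:4](N)[CH:6](C)N`, N4 carries an amino group, the allenyl carbon C5 and the saturated carbon C6. C6 itself bears a methyl group and an amino group. C9 is the central carbon of the allene, with a terminal methylene on its other side. In the product `C=[C:9](/[C:5](C)=[N:4]/N)[CH:6](C)N`, C6 sits on C9. Reading the two drawings side by side: C6-N4 breaks, C6-C9 forms, C5-C9 drops to a single bond, and C5-N4 rises to a double bond. The four reacting atoms N4, C5, C9 and C6 make a ring of four at the transition state.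

Now the reasoning from the structures alone. The forecaster pictured C6 bound in part to both N4 and C9 at the transition state. It reasoned that a closed-shell shift across four centres would be unfavourable, so it expected charge separation to take over. The forecaster thought that the amino group on C6 could support positive charge there, and it thought that N4 could carry negative charge. To the forecaster this ionic character would make the step feasible and would give long partial bonds. The forecaster judged the product to be much favoured in energy, so it expected a transition state that would not be late. It expected the breaking bond to be stretched beyond a normal single bond, and it expected the forming bond to be the longer of the two. From all this the forecaster concluded that the barrier would be attainable and that the transition state would be central.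

Next, what the calculation gives, geometry before energy. The saddle point shows 2.41 Å for C6-N4 and 2.66 Å for C6-C9 at the transition state. A note on definitions: the charges are IAO charges and the bond orders are of Wiberg's kind, in the IAO basis, at B3LYP-D3(BJ)/def2-SVP on the data set's geometries. For the two bonds to C6 the calculation gives a C6-N4 bond order of 0.25 at the transition state and a C6-C9 bond order of 0.23. For the backbone it gives a C5-C9 bond order of 1.44 and a C5-N4 bond order of 1.43. On how far each bond to C6 has come: C6-N4 has made 74% of its change in bond order, and C6-C9 has made 23% of its change in bond order. Comparing the two: at the transition state, C6-C9 is less advanced than C6-N4. As an average, the two forming and breaking bonds have made 49% of their change in bond order on average at the transition state. For the charges the calculation gives C6 with a charge of 0.08 e, C9 with a charge of -0.18 e and N4 with a charge of -0.28 e.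

Convention for the energies: energies are given in electronic energy at B3LYP-D3/TZVP in the gas phase, unless something else is named, and a barrier is counted from the reactant as the data set optimised it on its own. The saddle point and the energies, at B3LYP-D3/TZVP, come from the RGD1 data set, which assigned the saddle point to this reaction with a trained classifier and reports no path followed from it at a DFT level; ours, on the data set's geometries, are the bond orders and charges, at B3LYP-D3(BJ)/def2-SVP. The data set lists this step in the opposite direction: the side told here as the reactant is the one that it lists as the product, and the barrier told here is counted from the data set's own energies of the saddle point and of that side.

The calculation gives a 54.1 kcal/mol barrier in electronic energy at B3LYP-D3/TZVP in the gas phase (above the reactant as the data set optimised it on its own). For the balance between the two sides it gives a -24.1 kcal/mol reaction energy in electronic energy at B3LYP-D3/TZVP in the gas phase (between the molecules of the two sides, each as the data set optimised it on its own). For the back reaction it gives a 78.3 kcal/mol reverse barrier in electronic energy at B3LYP-D3/TZVP in the gas phase (above the product as the data set optimised it on its own).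

Item by item, for my own calibration. On the breaking bond: the blind forecast of 2.05 Å for C6-N4 at the transition state was 0.36 Å too short. On the forming bond: the forecast of 2.25 Å for C6-C9 was 0.41 Å too short. On the character of the transition state: the blind forecast that the transition state would be central holds: the saddle point is central. On the barrier: the blind forecast of 32.0 kcal/mol for the barrier in electronic energy at B3LYP-D3/TZVP in the gas phase (above the reactant as the data set optimised it on its own) was 22.1 kcal/mol too low.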